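`CC[C:3]1=[CH:4][CH:9]=[CH:2]C1.NC(=O)[CH:8]=[CH2:5]`

Take the ring of six atoms in which the bonds change: C3, C4, C9, C2, C5 and C8, all labelled in the reaction `CC[C:3]1=[CH:4][CH:9]=[CH:2]C1.NC(=O)[CH:8]=[CH2:5]>>CC[C@@:3]12C[C@@H:2]([CH:9]=[CH:4]1)[CH2:5][C@@H:8]2C(N)=O`. The step drawn here, read from left to right, is a Diels-Alder reaction. The diene `CC[C:3]1=[CH:4][CH:9]=[CH:2]C1` is a five-membered ring with an ethyl group on C3, and the dienophile `[CH2:5]=[CH:8]C(N)=O` carries its carbamoyl group on C8. Reading the two sides of the arrow, C3-C8 forms and C2-C5 forms. C4-C9 rises to a double bond, while C3-C4, C9-C2 and C8-C5 each drop to a single bond. The transition state in question is exo, with the amide carbonyl group s-cis to the C8-C5 double bond.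

A careful reader wants two things settled before trusting any barrier for this saddle point. From which starting point is the climb counted? And what becomes of the number when the geometries stay and the energy method changes? A convention has to come first: unless something else is named, barriers are counted from the separated molecules and given in electronic energy, in the gas phase, at ωB97M-V/def2-TZVP//B3LYP-D3(BJ)/def2-SVP. On that convention, the calculation arrives at a barrier of 12.2 kcal/mol at ωB97M-V/def2-TZVP//B3LYP-D3(BJ)/def2-SVP in the gas phase, in electronic energy, above the separated molecules.

Yet the two molecules need not start far apart, since the path has a minimum at its reactant end. A count from that minimum brings a barrier of 17.8 kcal/mol at ωB97M-V/def2-TZVP//B3LYP-D3(BJ)/def2-SVP in the gas phase, in electronic energy, above the complex of the two partners. How far apart do the two starting points lie at the level that optimised the geometries? Counted from the complex of the two partners the barrier in electronic energy at B3LYP-D3(BJ)/def2-SVP in the gas phase is 7.8 kcal/mol higher than counted from the separated molecules. Keep basis-set superposition in mind: with a double-zeta basis, partners that sit close use each other's basis functions, so the complex and the saddle point both come out a few kcal/mol too low relative to the separated molecules.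

Now the second question has to be faced, with the structures held fixed throughout. What does each energy method make of them? The barrier in electronic energy above the separated molecules in the gas phase, always with the saddle point and the minima on both sides as optimised at B3LYP-D3(BJ)/def2-SVP, comes to 5.9 kcal/mol at B3LYP-D3(BJ)/def2-SVP, 16.0 kcal/mol at B3LYP/6-31G(d), 5.3 kcal/mol at B3LYP-D3(BJ)/6-31G(d), 12.1 kcal/mol at ωB97X-D/6-311+G(d,p) and 12.2 kcal/mol at ωB97M-V/def2-TZVP. And what does each shift amount to, set against the level of the geometries? Going from B3LYP-D3(BJ)/def2-SVP to B3LYP/6-31G(d)//B3LYP-D3(BJ)/def2-SVP, in electronic energy in the gas phase, raises the barrier, counted from the separated molecules, by 10.1 kcal/mol. Next, going from B3LYP-D3(BJ)/def2-SVP to B3LYP-D3(BJ)/6-31G(d)//B3LYP-D3(BJ)/def2-SVP, in electronic energy in the gas phase, moves the barrier, counted from the separated molecules, by 0.6 kcal/mol: the two values count as about the same. Finally, going from B3LYP-D3(BJ)/def2-SVP to ωB97X-D/6-311+G(d,p)//B3LYP-D3(BJ)/def2-SVP, in electronic energy in the gas phase, raises the barrier, counted from the separated molecules, by 6.2 kcal/mol.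

One thing remains to be asked: where does the step lead? The path has a reaction energy of -20.6 kcal/mol at B3LYP-D3(BJ)/def2-SVP in the gas phase, in electronic energy, between the minima at the two ends of the path. The step also has a reaction energy of -25.3 kcal/mol at ωB97M-V/def2-TZVP//B3LYP-D3(BJ)/def2-SVP in the gas phase, in electronic energy, between the minima at the two ends of the path.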